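Reacting atoms and what hangs on them, in the reaction as drawn: `CS[C:5](=[S:9])[O:4][CH2:1][CH2:8]c1ccncc1>>CS[C:5]([SH:9])=[O:4].c1cc([CH:8]=[CH2:1])ccn1`. The step drawn here, read from left to right, is a Chugaev elimination. C5 is the thiocarbonyl carbon of the left-hand molecule: it carries the methylthio group, a double bond to S9 and a single bond to O4. O4 links on to C1, a methylene carbon, and C1 is joined to C8, a second methylene carbon. C8 bears H8, one further hydrogen and a pyridine ring. That ring is six-membered with one ring nitrogen, and C8 is attached to the ring carbon opposite that nitrogen. The methyl group on sulfur and the pyridine ring carry no labels on either side of the arrow.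

Now the changes. H8-C8 breaks and H8-S9 forms, which moves H8 from carbon to sulfur. C1-O4 breaks, so the two-carbon chain comes away from the oxygen. C8-C1 rises to a double bond. O4-C5 rises to a double bond, and C5-S9 drops to a single bond. At the saddle point the reacting atoms S9, H8, C8, C1, O4 and C5 form a ring of six atoms.

Two molecules stand on the right. In one, C5 keeps the methylthio group and now has a carbonyl to O4 and a thiol at S9, which bears the former H8. The other is the pyridine ring with a new vinyl group: C8 bears the ring and one hydrogen, and C1 is a terminal methylene.

Gas phase, electronic energies, barriers from the reactant at its lowest located minimum; the geometries come from B3LYP-D3(BJ)/def2-SVP. -1.4 kcal/mol: by so much this step's barrier moves from M06-2X/def2-TZVP, 45.1 kcal/mol, to ωB97M-V/def2-TZVP, 43.7 kcal/mol. The class's own record, 73 steps computed alike: a median move of -1.6 kcal/mol, eight of ten from -2.0 kcal/mol to -1.1 kcal/mol: this step lies inside that span. The barrier at M06-2X/def2-TZVP with the class's median added came within 0.5 kcal/mol of the barrier at ωB97M-V/def2-TZVP in eight of ten or more of these steps: allow for as much on a next step of the class. For this step too the sum came within the allowance: 43.5 kcal/mol, 0.2 kcal/mol from its barrier at ωB97M-V/def2-TZVP; taken as it is, the barrier at M06-2X/def2-TZVP misses that at ωB97M-V/def2-TZVP by 1.4 kcal/mol; this step is itself among the 73 steps counted.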